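What is the barrier of this step, and what does its transition state look like: `C=C[N:3]=[N+:2]=[N-:9].COC[C:1]1=[CH:4]CCC1>>C=C[N:3]1[N:2]=[N:9][C@@H:4]2CCC[C@:1]12COC`?

Looking at these structures alone, the forecaster judged the pair unactivated. Let us read the drawing with that thought in mind.

The step drawn here, read from left to right, is a 1,3-dipolar cycloaddition of an azide to an alkene.

Partner A is `C=C[N:3]=[N+:2]=[N-:9]`, which bears N2, N3 and N9, and partner B is `COC[C:1]1=[CH:4]CCC1`, which bears C1 and C4.

Take partner A from one end. A vinyl group sits on N3, N3 is bonded to the central N2, and N2 is bonded to the terminal N9, so the three nitrogens form a chain. N2 carries the formal positive charge and N9 the formal negative charge. Partner B is a five-membered carbon ring with its double bond between C1 and C4. C1 carries a methoxymethyl group, and C4 carries one hydrogen. Two bonds must form, N3-C1 and N9-C4. They close a new ring of five atoms in the drawn product, made up of N3, N2, N9, C4 and C1, and this ring is fused to the carbon ring along C1-C4. C1-C4 drops to a single bond, and so does N3-N2. No bond is drawn as breaking.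

Now the forecaster's reasoning on the height of the climb. The vinyl group on N3 was thought to help a little through conjugation with the azide. The forecaster reasoned that the alkene carried no activating group. The forecaster assumed that the methoxymethyl group on C1 would act as a mild donor and would stand in the way at the carbon that had to bond to the substituted nitrogen. It argued that the loss of entropy and of complexation energy would add to an intrinsic electronic barrier.

On the lengths, the forecaster reasoned that N3-C1 would lag, with the substituted nitrogen meeting the carbon that becomes quaternary. N9-C4 should be the more advanced bond, since the terminal nitrogen would meet the methine carbon C4. Both distances were thought to lie between the final single-bond length and van der Waals contact. The forecaster judged the pyramidalisation at the alkene carbons to be partial at that stage. The forecaster concluded that the transition state would stand centrally along the path.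

Now to the calculation, and to the height of the climb. Energies are given in free energy (harmonic, 1 atm) at ωB97M-V/def2-TZVP//B3LYP-D3(BJ)/def2-SVP in the gas phase and a barrier is counted from the complex of the two partners, unless something else is named. The saddle point carries a single imaginary frequency of 338i cm-1. With the saddle point and the minima on both sides kept as optimised at B3LYP-D3(BJ)/def2-SVP, the barrier in free energy (harmonic, 1 atm) above the complex of the two partners in the gas phase comes to 20.5 kcal/mol at B3LYP-D3(BJ)/def2-SVP, 23.3 kcal/mol at B3LYP-D3(BJ)/def2-TZVP, 20.4 kcal/mol at PBE0-D3(BJ)/def2-SVP, 25.5 kcal/mol at ωB97X-D/6-311+G(d,p) and 25.8 kcal/mol at ωB97M-V/def2-TZVP. The blind forecast of 27.0 kcal/mol for the barrier in free energy (harmonic, 1 atm) above the complex of the two partners at ωB97M-V/def2-TZVP//B3LYP-D3(BJ)/def2-SVP in the gas phase proved 1.2 kcal/mol too high, which counts as a hit.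

Beyond the saddle point the path runs on to the product, with a reaction energy of -20.6 kcal/mol at ωB97M-V/def2-TZVP//B3LYP-D3(BJ)/def2-SVP in the gas phase, in free energy (harmonic, 1 atm), between the minima at the two ends of the path. Along the path the bonds change in one stage.

Reaching the saddle point costs each partner some deformation. The electronic distortion energy of partner B at B3LYP-D3(BJ)/def2-SVP in the gas phase, 6.9 kcal/mol, is smaller than that of partner A, 21.4 kcal/mol. Set against that cost stands an electronic interaction energy of -17.6 kcal/mol between the two distorted partners at the transition state at B3LYP-D3(BJ)/def2-SVP in the gas phase. Which pair of frontier orbitals lies closer? The gap from the HOMO of partner B to the LUMO of partner A at B3LYP-D3(BJ)/def2-SVP, 5.4 eV, is smaller than the gap from the HOMO of partner A to the LUMO of partner B at B3LYP-D3(BJ)/def2-SVP, 7.0 eV.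

Next comes the geometry of the saddle point. The optimised structure has N3-C1 measuring 2.23 Å at the transition state. The forecast of 2.30 Å for N3-C1 proved 0.07 Å too long, which counts as a hit. The other new bond shows N9-C4 measuring 2.13 Å. The forecast of 2.15 Å for N9-C4 proved 0.02 Å too long, which counts as a hit. For a yardstick, the finished ring has N3-C1 measuring 1.48 Å at the product end of the path and N9-C4 measuring 1.48 Å. The imaginary mode can be split as well: of the stretching of the two forming bonds in the imaginary mode, N3-C1 makes up 35%, and of the stretching of the two forming bonds in the imaginary mode, N9-C4 makes up 65%.

One last convention is needed for the electrons. By bond order is meant the Wiberg bond order in the IAO basis, by charge the IAO charge, at B3LYP-D3(BJ)/def2-SVP. Between the partners, partner A has taken up 0.10 e of charge at the transition state, and partner B has given up 0.10 e of charge at the transition state. The new bonds carry an N3-C1 bond order of 0.26 at the transition state and an N9-C4 bond order of 0.35. Of the bonds already present, the saddle point has an N3-N2 bond order of 1.37, a C1-C4 bond order of 1.49 and an N2-N9 bond order of 2.11. How far have the new bonds come? N3-C1 has covered 28% of the way to its product bond order, and N9-C4 has covered 36% of the way to its product bond order. On average the two forming bonds stand at 32% of their change in bond order. The blind forecast that the transition state would be central does not hold: the saddle point is early.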